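In `CC(=O)O/[CH:3]=[CH:9]\[CH2:5][N:7]=[N+:1]=[N-:6]>>CC(=O)O[C@H:3]([CH:9]=[CH2:5])[N:6]=[N+:1]=[N-:7]`, the bond to be made is N6-C3 and the bond to be broken is N7-C5. As drawn, from left to right, this step is a [3,3]-sigmatropic shift of an allylic azide (Winstein rearrangement). The reactant, `CC(=O)O/[CH:3]=[CH:9]\[CH2:5][N:7]=[N+:1]=[N-:6]`, is an enol acetate: the acetoxy oxygen stands on C3, and C3 is joined by a double bond to C9. C9 carries one hydrogen and C5, and across C3-C9 the acetoxy group and C5 are drawn cis. C5 is a methylene carbon bonded to N7 of the azide group. In that azide group N1 is the central nitrogen, with the formal positive charge, and N6 is the terminal nitrogen, with the formal negative charge. The product, `[CH2:5]=[CH:9][C@H:3]([N:6]=[N+:1]=[N-:7])OC(C)=O`, is an isomer of the reactant. N6-C3 is the new bond: the azide group is attached through N6, and N7 is now the terminal nitrogen, with the formal negative charge. N7-C5 is lost, and C5 becomes the methylene end of a vinyl group. C5-C9 rises to a double bond, and C9-C3 drops to a single bond. C3 carries one hydrogen, the acetoxy oxygen, N6 and C9, four different substituents, and it is drawn as a stereocentre of one configuration; the reactant has no stereocentre. The energies are electronic, in the gas phase; a reaction energy is the difference between the reactant and the product, each at its lowest located minimum; one set of geometries, optimised at B3LYP-D3(BJ)/def2-SVP, serves both levels. This step's reaction energy is 1.0 kcal/mol at B3LYP-D3(BJ)/def2-SVP and -1.1 kcal/mol at ωB97M-V/def2-TZVP, a shift of -2.1 kcal/mol; the two levels give the reaction energy opposite signs. In this class, with 108 steps counted, the same change of level shifts the reaction energy by -1.6 kcal/mol in the median, by -2.5 kcal/mol to -0.5 kcal/mol in eight of ten; this step, one of those counted, lies inside that span. For a further step of this class, its reaction energy at B3LYP-D3(BJ)/def2-SVP less 1.6 kcal/mol stands for the one at ωB97M-V/def2-TZVP, with a margin of 1.1 kcal/mol (how far the span above reaches from its median); such a margin covers the move from one level to the other and says nothing of the error left at the second. Worked on this step, 1.0 kcal/mol less 1.6 kcal/mol makes -0.6 kcal/mol; the calculation at ωB97M-V/def2-TZVP has -1.1 kcal/mol; 0.5 kcal/mol apart, inside the margin.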